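Take the bonds to be made and broken in `CS[CH:1]=[C:3]=O.C1C[CH:2]=[CH:6]O1>>CS[C@@H:1]1[C:3](=O)[C@H:6]2OCC[C@@H:2]12`: C1-C2 forms, C3-C6 forms, C1-C3 drops to a single bond and C6-C2 drops to a single bond. No bond breaks outright, and no hydrogen moves.

What does each partner bring to this? On the left you have `CS[CH:1]=[C:3]=O`, a ketene. Look at C3: it stands between two double bonds, one to C1 and one to its oxygen, and it carries no hydrogen. C1 carries one hydrogen and the methylthio group, attached through sulfur.

On the right you have `[CH:2]1=[CH:6]OCC1`, a five-membered ring with one oxygen and one carbon-carbon double bond, the one between C2 and C6. Which end is which? C6 is bonded to the ring oxygen. C2 is bonded to a ring methylene group, and a second methylene links that group to the oxygen.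

Now pair the atoms. Which alkene carbon goes to which ketene carbon? The product `CS[C@@H:1]1[C:3](=O)[C@H:6]2OCC[C@H:2]21` tells you: C1 ends up bonded to C2, and C3 ends up bonded to C6, the carbon that bears the ring oxygen.

What have you got at the end? The product holds a four-membered ring with a ketone in it, and that ring shares one edge with the five-membered ring. Walk round the small ring of the product in the drawing: C1, then C3, then C6, then C2, and back to C1. C3 keeps its double bond to oxygen and is now the ketone carbon. The methylthio group stays on C1. C2 and C6 are the two atoms shared by the rings, and in the product C1, C2 and C6 are each drawn as a stereocentre with one hydrogen.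

So what does it cost to reach the saddle point of this step?

Each number in a solvent rests on single points at the gas-phase geometries, in electronic energy at B3LYP-D3(BJ)/def2-SVP, and is set against the gas phase; the barrier is counted from the complex of the two partners; up to 0.5 kcal/mol counts as about the same. For this step the calculation arrives at a barrier of 24.2 kcal/mol in the gas phase. In acetonitrile the conductor-like model lowers the barrier by 3.6 kcal/mol and SMD lowers it by 3.9 kcal/mol. In toluene the conductor-like model lowers the barrier by 1.9 kcal/mol and SMD lowers it by 1.9 kcal/mol. Acetonitrile leaves the barrier 1.7 kcal/mol below where toluene leaves it, both in the conductor-like model. Charges are IAO charges. The labelled atoms are C1 and C3 of the ketene and C2 and C6 of the ring partner: at them C1-C2 forms, C3-C6 forms, C1-C3 drops to a single bond and C6-C2 drops to a single bond. The labelled atoms bear 0.35 e less charge, whatever its sign, at the transition state than at the reactant end of the path. Take 100 steps computed alike whose labelled atoms bear over 0.10 e less charge, signs aside, at the transition state: acetonitrile in the conductor-like model lowers the barrier in 31 of them, leaves it about the same in 36 and raises it in 33; this step is among the 31 with the lower barrier; in SMD acetonitrile lowers this step's barrier.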